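As drawn in `Fc1ccc([C:6]#[CH:9])cc1.C[BH:8]C>>C[B:8](C)[C:6](c1ccc(F)cc1)=[CH2:9]`, the reacting carbon C6 carries a phenyl ring with a fluorine para to the alkyne, its neighbour C9 carries a single hydrogen, and boron B8 carries two methyl groups and the hydrogen H8. The step drawn here, read from left to right, is a hydroboration of an alkyne by a free monomeric borane, boron and hydrogen adding to one side over four centres. The alkyne `[CH:9]#[C:6]c1ccc(F)cc1` is a terminal one, with C6 as its internal carbon and C9 as its end carbon, joined by the triple bond C6-C9. The partner `C[BH:8]C` is dimethylborane, whose boron is three-coordinate and whose one hydrogen is H8. Two bonds form and one breaks. The bond C6-B8 forms between boron and the carbon that bears the aryl ring, the bond C9-H8 forms at the end carbon, and B8-H8 breaks. The product `[CH2:9]=[C:6]([B:8](C)C)c1ccc(F)cc1` is an alkenylborane: C6-C9 is drawn double in it, C6 bears the dimethylboryl group and the aryl ring, and C9 is a methylene end holding the former H8 and its original hydrogen. Barriers from the separated molecules, in electronic energy, in the gas phase, on geometries optimised at B3LYP-D3(BJ)/def2-SVP. This step's barrier is 4.2 kcal/mol at M06-2X/def2-TZVP and 3.7 kcal/mol at ωB97M-V/def2-TZVP: it moves by -0.5 kcal/mol. In its class 126 steps are computed alike, median move -0.7 kcal/mol; between -1.6 kcal/mol and -0.2 kcal/mol fall eight of ten moves: this step lies inside that span. The class moves by -0.7 kcal/mol in the median, by less than its allowance; on a single step the median may help or not; for a next step of this class computed alike, add the class's median to its barrier at M06-2X/def2-TZVP and allow 0.9 kcal/mol either way for the barrier at ωB97M-V/def2-TZVP: eight of ten or more of the steps counted came within the allowance. By themselves this step's two barriers differ by 0.5 kcal/mol; once the median is added the distance is 0.2 kcal/mol (the sum: 3.5 kcal/mol): within the allowance. This step belongs to the 126 steps counted.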